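`C[Si](C)(C)/[CH:2]=[CH:7]/[CH2:6][B:9](Cl)Cl>>C[Si](C)(C)[C@H:2]([CH:7]=[CH2:6])[B:9](Cl)Cl`

`Cl[B:9](Cl)[CH2:6]/[CH:7]=[CH:2]/c1cccnc1>>Cl[B:9](Cl)[C@H:2](c1cccnc1)[CH:7]=[CH2:6]`

The pair shown is made of two reactions of a single class: from left to right as drawn, a 1,3-borotropic shift of an allylboron compound each time.

The single change between the two structures is the group on C2: a trimethylsilyl group in the trimethylsilyl member, a 3-pyridyl group in the 3-pyridyl member. The left-hand side of each reaction is an allylboron compound: B9, which carries two chlorine atoms, is bonded to the methylene carbon C6, C6 is singly bonded to C7, and C7 is double-bonded to C2. The right-hand side holds the three carbons in a different arrangement, with B9 bonded to C2, C2 singly bonded to C7, and C7 double-bonded to C6, now a terminal methylene carbon. In both members the B9-C2 bond forms and the B9-C6 bond breaks; C7-C2 drops to a single bond, and C6-C7 rises to a double bond. On each side the changed group is bonded directly to C2, one of the atoms whose bonds change. On the left-hand side, C2 is an alkene carbon with C7 between it and C6. On the right-hand side, C2 carries B9, the changed group, C7 and one hydrogen, and the drawing fixes its configuration.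

Lower means further towards the negative; at 1.0 kcal/mol or less apart, two reaction energies are too close to call; the four numbers rest on the structures optimised in the gas phase; right-hand side less left-hand side, taken between the reactant and the product, each at its lowest located minimum: that is either member's reaction energy; neither the kind of energy nor the level changes: each number is an electronic reaction energy at B3LYP-D3(BJ)/def2-SVP.

In the gas phase, -5.6 kcal/mol is computed as the reaction energy of the trimethylsilyl member, 6.2 kcal/mol as that of the 3-pyridyl member; the trimethylsilyl member's reaction energy is the lower of the two, by 11.8 kcal/mol.

The trimethylsilyl member's reaction energy in a conductor-like polarizable continuum model of acetonitrile amounts to -5.9 kcal/mol, the 3-pyridyl member's to 6.6 kcal/mol, so that the trimethylsilyl member lies 12.5 kcal/mol lower.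

Subtracting the trimethylsilyl member's reaction energy from the 3-pyridyl member's gives the energy of a formal exchange: the 3-pyridyl member's reaction forwards, the trimethylsilyl member's backwards.

The shifts from the gas phase to the conductor-like model of acetonitrile are -0.3 kcal/mol (the trimethylsilyl member) and +0.4 kcal/mol (the 3-pyridyl member); the difference reads +11.8 kcal/mol in the gas phase and +12.5 kcal/mol in the conductor-like model of acetonitrile and so changes by 0.7 kcal/mol.

Within the class (88 counted pairs from 89 reactions), one reaction energy shifts by 0.3 kcal/mol and a pair's difference by 0.4 kcal/mol (median sizes); in eight pairs out of ten the difference changes by 0.7 kcal/mol at most; for the 69 pairs that can be ranked in the gas phase, the ranking in the conductor-like model of acetonitrile is the same in 68, reversed in none and too close to call in 1; that count includes this pair.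

In the case of one more pair from this class, carry the difference in the gas phase over unchanged; eight times out of ten the difference in the conductor-like model of acetonitrile lies within 0.7 kcal/mol of that; in 68 of the 69 ranked pairs the lower member stays the same; in this class one reaction energy alone shifts no more than a difference changes: 0.3 kcal/mol against 0.4 kcal/mol in the median; the 0.7 kcal/mol reflects how the differences scatter, not how accurate the continuum model is.

In this pair the difference changes by 0.7 kcal/mol, within the rule's 0.7 kcal/mol; and the trimethylsilyl member keeps the lower reaction energy from the gas phase to the conductor-like model of acetonitrile.

How often such an estimate holds was counted on some computed cases of the class; for further cases it may hold less often.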